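`[CH2:4]=[CH2:9].[H]/N=[C:5](/N)[C:3](=O)CC`

Study notes, one step. Reading the drawing: one molecule has two neighbouring carbons, C3 and C5, joined by a single bond. C3 is a ketone carbon carrying the carbonyl oxygen and an ethyl group, and C5 is an amidine carbon carrying an imine nitrogen with its hydrogen and an amino group. The other molecule is ethylene, C4 and C9, two methylene ends bearing hydrogens alone. The reaction as drawn: `[CH2:4]=[CH2:9].[H]/N=[C:5](/N)[C:3](=O)CC>>[H]/N=[C:5](/N)[CH2:4][CH2:9][C:3](=O)CC`. The bonds that change in this step: two carbon-carbon bonds form, a carbon-carbon bond breaks and a carbon-carbon double bond becomes a single bond; the members of its class, steps that start from two molecules, drawn from a public data set and recomputed here, share this pattern. For the class it counts which bonds change and which of them share an atom, nothing else in the molecules; no member has more than 10 non-hydrogen atoms.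

Now the changes, by label. C3-C5 breaks, and this is the bond between the two carbons that each carry a double bond to a heteroatom, oxygen on C3 and nitrogen on C5. C9-C3 forms, joining one methylene end to the ketone carbon. C4-C5 forms, joining the other methylene end to the amidine carbon. C9-C4 drops to a single bond. At the saddle point the reacting atoms C3, C5, C4 and C9 form a ring of four atoms. New in the product is a two-carbon methylene link between the amidine carbon and the ketone carbon: C5 now bears C4 in place of C3, and C3 now bears C9 in place of C5.

One level throughout, B3LYP-D3(BJ)/def2-SVP, geometries and harmonic frequencies included; 298.15 K, ideal gases at 1 atm each; in this class two molecules meet at the saddle point; each barrier is taken from the separated molecules. The Gibbs free energy of activation is the electronic barrier plus the changes in zero-point energy and thermal enthalpy, plus the entropy term, which is minus the temperature times the change in entropy. This step's barrier goes from 59.0 kcal/mol in electronic energy to 73.6 kcal/mol in free energy: by +14.6 kcal/mol. +14.4 kcal/mol is the entropy term by itself: where two molecules moved and turned freely, one unit does so at the saddle point, and the rest has become vibration. Over 186 counted steps of the class: a median correction of +13.8 kcal/mol, +12.2 kcal/mol to +15.2 kcal/mol for four in five; this step's correction lies inside that range. On a further step of the class add 13.8 kcal/mol to the electronic barrier and keep a margin of 1.6 kcal/mol: that held in at least four of five counted steps. On this step the rule predicts 72.8 kcal/mol, the calculation finds 73.6 kcal/mol, 0.8 kcal/mol away, inside the margin.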